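Notes to self on this one, starting with what sits on the reacting atoms, straight off the drawing. In `CC[N:3]=[N+:4]=[N-:9]`, N3 carries the ethyl group, joined through its methylene carbon. N4 is the middle nitrogen of the azide, with the formal plus charge. N9 is the terminal nitrogen, with the formal minus charge and no substituent. So the azide has one alkyl group, and it stands on N3.

The other molecule, `COC(=O)[C:7]#[C:8]C(F)(F)F`, is an alkyne with a different group on each end of its triple bond. C7 carries the methyl ester group, attached through the carbonyl carbon. C8 carries the trifluoromethyl group. Neither alkyne carbon has a hydrogen on it. With labels, the two molecules are `CC[N:3]=[N+:4]=[N-:9]` and `COC(=O)[C:7]#[C:8]C(F)(F)F`, and the whole reaction is `CC[N:3]=[N+:4]=[N-:9].COC(=O)[C:7]#[C:8]C(F)(F)F>>CC[n:3]1[n:4][n:9][c:7](C(=O)OC)[c:8]1C(F)(F)F`.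

Now what happens at those atoms. The two ends of the azide join the two alkyne carbons: the new bond N3-C8 forms, and in the same step the new bond N9-C7 forms. That closes a ring of five atoms. N3-N4 drops to a single bond, and the triple bond between C7 and C8 becomes a ring bond of the product. As drawn, nothing comes apart: N3, N4 and N9 remain a connected chain, and C7 and C8 remain neighbours.

The product is the triazole `CCn1nnc(C(=O)OC)c1C(F)(F)F`, labelled `CC[n:3]1[n:4][n:9][c:7](C(=O)OC)[c:8]1C(F)(F)F`, and it is drawn with no formal charges. Going round the ring: N3, N4, N9, C7, C8, then back to N3. The ethyl group is still on N3. The trifluoromethyl group is still on C8, now the ring neighbour of N3, so these two groups sit on adjacent ring atoms. The methyl ester group is still on C7, the ring neighbour of N9. N4 and N9 carry no substituent.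

For this reaction's class there is a card, counted over 56 reactions that we computed ourselves; as drawn, each is a 1,3-dipolar cycloaddition of an azide to an alkyne, and each has a path that joins its two ends; all of them pair an azide with an internal alkyne or ethyne. A barrier counts from the separated molecules; all energies are electronic, at ωB97M-V/def2-TZVP//B3LYP-D3(BJ)/def2-SVP in the gas phase. Eight of ten barriers of the card lie between 15.1 kcal/mol and 21.6 kcal/mol; the median is 20.0 kcal/mol. Tried on its own members, each left out in turn, the median of the others misses the calculated barrier by 2.0 kcal/mol on the mean; 75% of these estimates lie within two kcal/mol. Made without this reaction, the estimate is 20.0 kcal/mol. The calculation gives a barrier of 11.1 kcal/mol. This barrier lies under the lower end of the span in which eight of ten of the card's barriers lie. The estimate missed by 8.9 kcal/mol, too high; that is larger than the card's mean error of 2.0 kcal/mol. At the saddle point, for N3-C8 eight of ten of the card's reactions have 2.15 Å to 2.30 Å, the card estimates 2.23 Å, and the calculation gives 2.07 Å; for N9-C7 eight of ten of the card's reactions have 2.12 Å to 2.25 Å, the card estimates 2.16 Å, and the calculation gives 2.29 Å. As judged by how far its bonds have changed, the saddle point is early.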